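`[H]/N=[C:9](\[CH:4]=C)[CH:2](C)[CH:6]=O`

Which bonds change in this step, and how high is its barrier?

Start with the ring of atoms in which the bonds change: at the saddle point, the reacting atoms C2, C9, C4 and C6 form a ring of four atoms. The reaction as drawn is `[H]/N=[C:9](\[CH:4]=C)[CH:2](C)[CH:6]=O>>C[CH:2]=[C:9]=N.C=[CH:4][CH:6]=O`. A carbon-carbon bond forms, two carbon-carbon bonds break and a carbon-carbon single bond becomes a double bond: this pattern the step shares with the other members of its class, steps that start from one molecule, all from two public data sets, all recomputed at one level. The class takes in which changing bonds share an atom and leaves out all else in a structure; in size the members go up to 10 non-hydrogen atoms.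

The reactant, `[H]/N=[C:9](\[CH:4]=C)[CH:2](C)[CH:6]=O`, is a single open-chain molecule. C9 is an imine carbon: it has a double bond to a nitrogen that bears one hydrogen, and single bonds to C2 and C4. C4 bears one hydrogen and has a double bond to a terminal methylene carbon, which makes it part of a vinyl group. C2 bears a methyl group and one hydrogen, and it links C9 to C6. C6 is an aldehyde carbon, with one hydrogen and a double bond to oxygen. C6-C4 forms. C2-C6 breaks and C9-C4 breaks, and the one molecule comes apart into two. C2-C9 rises to a double bond. In `C[CH:2]=[C:9]=N`, C9 now bears two double bonds, one to C2 and one to nitrogen, while C2 keeps its methyl group and its hydrogen. In `C=[CH:4][CH:6]=O`, the new bond joins the vinyl carbon C4 directly to the aldehyde carbon C6.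

One level throughout, B3LYP-D3(BJ)/def2-SVP, gas phase, geometries and harmonic frequencies included; in this class one molecule passes through the saddle point; each barrier is taken from the minimum at the reactant end of the path. The energy that vibrations keep at absolute zero, the zero-point energy, differs between starting point and saddle point: that difference is added to the electronic barrier. This step's barrier: 82.5 kcal/mol in electronic energy, 78.8 kcal/mol with zero-point energy; the correction is -3.7 kcal/mol. Four in five of 406 counted steps of the class show a correction from -3.8 kcal/mol to -2.0 kcal/mol, median -2.8 kcal/mol; this step's correction lies inside that range. The rule to carry over: electronic barrier less 2.8 kcal/mol gives the barrier with zero-point energy, within 1.0 kcal/mol for at least four in five counted steps. Here: 82.5 kcal/mol less 2.8 kcal/mol leaves 79.7 kcal/mol, against 78.8 kcal/mol computed: 0.9 kcal/mol apart, inside the margin.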